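A student asks: which bonds have to be made and broken to get from the left side to the right side of `C[S@@:1](=[O:2])[CH:7]1CCC(C(F)(F)F)(C(F)(F)F)C[CH2:8]1>>C[S:1][OH:2].FC(F)(F)C1(C(F)(F)F)CC[CH:7]=[CH:8]C1`?

The step drawn here, read from left to right, is a sulfoxide syn elimination.

Start with the named atoms. H8-O2 forms, H8-C8 breaks and C7-S1 breaks, while C8-C7 rises to a double bond and S1-O2 drops to a single bond. H8 passes from C8 to O2, and S1 leaves C7 with O2 still attached.

Now look at what carries those atoms. The reactant is a sulfoxide built on a cyclohexane ring. Its sulfur, S1, bears a methyl group, the oxygen O2 drawn with a double bond, and the ring carbon C7, and the drawing gives this sulfur a defined configuration. C7 bears S1 and one hydrogen, and its ring neighbours are C8 and a methylene group. C8 bears H8 and one further hydrogen, and its other ring neighbour is also a methylene group. That methylene group joins C8 to the ring carbon with two trifluoromethyl groups, and two methylene groups join C7 to the same carbon.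

One product is methanesulfenic acid, a chain of the methyl group, S1, O2 and H8. The other is the cyclohexene in which C7 and C8 each bear one hydrogen.

A barrier is counted from the reactant at its lowest located minimum; nothing was optimised in a solvent model: the gas-phase geometries are kept, and the energy in such a model is computed on them as they are; barriers are told in electronic energy, at B3LYP-D3(BJ)/def2-SVP.

The barrier of this step is 24.7 kcal/mol in the gas phase, 26.0 kcal/mol in a conductor-like polarizable continuum model of toluene: a change of +1.3 kcal/mol.

Looking at all 127 counted steps of this class, the shifts centre on a median of +1.1 kcal/mol, with eight of ten inside +0.4 kcal/mol to +1.6 kcal/mol; this step belongs to those counted and lies within that span.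

Turning to a further step of this class, add 1.1 kcal/mol to its barrier in the gas phase to estimate the one in the conductor-like model of toluene; that estimate has a margin of 0.7 kcal/mol, the span's greatest distance from the median; no error of a continuum model is in that margin, only the spread of the shift; more than half of the median shift is margin here (0.7 kcal/mol of 1.1 kcal/mol): the direction carries to a further step, the size much less so.

For the step at hand, 24.7 kcal/mol plus 1.1 kcal/mol gives 25.8 kcal/mol; the calculation in the conductor-like model of toluene gives 26.0 kcal/mol; the two lie 0.2 kcal/mol apart, inside the margin; without the 1.1 kcal/mol of the rule the gap is 1.3 kcal/mol. On the same geometries the more reliable ωB97M-V/def2-TZVP gives this step a gas-phase barrier of 35.7 kcal/mol.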